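The forecaster thought at once of a shift in which six atoms pass bonding around a ring. The structures allow that reading to be followed atom by atom. The reactant `C/[CH:2]=[CH:5]/[CH2:9][O:7]/[CH:1]=[CH:8]\CC#N` carries an ether oxygen, O7, joined on one side to the methylene carbon C9 and on the other to the alkene carbon C1. The product `C[C@H:2]([CH:5]=[CH2:9])[C@H:8](CC#N)[CH:1]=[O:7]` is an aldehyde. Between the two drawings, C8-C2 forms and O7-C9 breaks. In the same step C1-O7 rises to a double bond and C8-C1 drops to a single bond. On the other fragment C9-C5 rises to a double bond and C5-C2 drops to a single bond. The reacting atoms form a ring of six atoms at the saddle point, and the shape treated is the boat.

The forecaster reasoned that the boat would cost more than a chair arrangement of the same atoms. It reasoned that the methyl group on C2 and the arm on C8 would meet across the closing bond and should add to the cost. The cyano group was thought to pull only weakly on C8, since a methylene group separates the two. The forecaster argued that alkyl substitution on the allyl fragment should give slight help to the parting of carbon and oxygen. From these considerations the forecaster inferred its value for the barrier. For the geometry, the forecaster pictured the carbon-oxygen bond as stretched while the carbon-carbon contact would still be long. The boat was expected to keep its fragments somewhat further apart than a chair. The forecaster judged that the bond orders would be about evenly exchanged, so that the transition state should be central.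

Geometry is the natural place to begin the comparison. The breaking bond starts as O7-C9 at 1.42 Å at the reactant end of the path, and the optimised saddle point has O7-C9 at 2.11 Å at the transition state. On this distance, the forecast of 1.97 Å for O7-C9 came out 0.14 Å too short, which counts as a hit. The other changing contact appears at the saddle point as C8-C2 at 2.56 Å, against C8-C2 at 1.56 Å at the product end of the path. The blind forecast of 2.28 Å for C8-C2 at the transition state came out 0.28 Å too short.

How far has each bond come at that point? A convention is needed here: by bond order is meant the Wiberg bond order in the IAO basis, by charge the IAO charge, at B3LYP-D3(BJ)/def2-SVP. The calculation finds O7-C9 with a bond order of 0.30 at the transition state and C8-C2 with a bond order of 0.24. Expressed as progress, O7-C9 has covered 68% of the way to its product bond order, whereas C8-C2 has covered 25% of the way to its product bond order. For the pair, the two forming and breaking bonds have made 47% of their change in bond order on average. Regarding the position of the saddle point along the path, the blind forecast that the transition state would be central holds: the transition state is central.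

The remaining four bonds of the ring are found as C1-O7 with a bond order of 1.45 at the transition state, C9-C5 with a bond order of 1.47 and C8-C1 with a bond order of 1.48, with C5-C2 with a bond order of 1.49. The path has a single stage.

The energies require a stated convention as well: unless something else is named, an energy here is a free energy (harmonic, 1 atm) at ωB97M-V/def2-TZVP on geometries from B3LYP-D3(BJ)/def2-SVP in the gas phase, and a barrier is counted from the minimum at the reactant end of the path. The rearrangement to the aldehyde comes with a -13.6 kcal/mol reaction energy in free energy (harmonic, 1 atm) between the minima at the two ends of the path at ωB97M-V/def2-TZVP//B3LYP-D3(BJ)/def2-SVP in the gas phase. What the choice of functional does to the height of the saddle point can be stated directly: with the saddle point and the minima on both sides kept as optimised at B3LYP-D3(BJ)/def2-SVP, the barrier in free energy (harmonic, 1 atm) above the minimum at the reactant end of the path in the gas phase comes to 29.4 kcal/mol at B3LYP-D3(BJ)/def2-SVP, 36.0 kcal/mol at M06-2X/6-311+G(d,p), 34.1 kcal/mol at ωB97X-D/6-311+G(d,p), 35.4 kcal/mol at ωB97X-D/def2-TZVP and 35.9 kcal/mol at ωB97M-V/def2-TZVP. For the height of the climb, the blind forecast of 33.0 kcal/mol for the barrier in free energy (harmonic, 1 atm) above the minimum at the reactant end of the path at ωB97M-V/def2-TZVP//B3LYP-D3(BJ)/def2-SVP in the gas phase came out 2.9 kcal/mol too low.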